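`COc1ccc([C:3](=[O:5])[CH2:7][B:9](C)C)cc1>>COc1ccc([C:3]([O:5][B:9](C)C)=[CH2:7])cc1`

`COc1ccccc1[C:3](=[O:5])[CH2:7][B:9](C)C>>COc1ccccc1[C:3]([O:5][B:9](C)C)=[CH2:7]`

As drawn, from left to right, either reaction is a 1,3-shift of boron from carbon to oxygen in an alpha-boryl ketone.

The 4-methoxyphenyl member and the 2-methoxyphenyl member are built on one core: a ketone whose carbonyl carbon C3 is double-bonded to O5 and single-bonded to the methylene carbon C7, which carries B9, a boron atom with two methyl groups. The same bonds change in both reactions. B9-O5 forms and B9-C7 breaks, which takes boron from C7 to O5 across the three-atom chain C7, C3, O5. In the same step, C3-O5 drops to a single bond and C7-C3 rises to a double bond. The one group that differs is the aryl group on C3, and it stands directly on the central atom of that chain. In the 4-methoxyphenyl member, the methoxy group sits para to the ring carbon bound to C3. In the 2-methoxyphenyl member, it sits ortho to that ring carbon. In both members, the methoxy oxygen is bonded to none of the labelled atoms. Each product is a boron enolate: C7 is a terminal methylene group, C3 carries the aryl ring and O5, and O5 carries the dimethylboryl group.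

A gap is called only where it is larger than 1.0 kcal/mol; all barriers here are electronic energies from one level, B3LYP-D3(BJ)/def2-SVP; the energies in both media rest on the geometries optimised in the gas phase; the two barriers have the same kind of zero: the reactant at its lowest located minimum. In the gas phase one finds a barrier of 8.3 kcal/mol for the 4-methoxyphenyl member and of 13.0 kcal/mol for the 2-methoxyphenyl member, a gap of 4.7 kcal/mol with the 4-methoxyphenyl member as the lower. The 4-methoxyphenyl member comes to a barrier of 9.1 kcal/mol in a conductor-like polarizable continuum model of toluene, the 2-methoxyphenyl member to one of 13.7 kcal/mol: the 4-methoxyphenyl member has the lower barrier, by 4.6 kcal/mol. From the gas phase to the conductor-like model of toluene the 4-methoxyphenyl member's barrier moves by +0.8 kcal/mol and the 2-methoxyphenyl member's by +0.7 kcal/mol; the 2-methoxyphenyl member's barrier less the 4-methoxyphenyl member's makes a gap of +4.7 kcal/mol before the change and of +4.6 kcal/mol after, a move of 0.1 kcal/mol. Taking the counted pairs of the class together, 30 pairs of 35 reactions, a single barrier moves by a median of 0.5 kcal/mol, the gap of a pair by a median of 0.3 kcal/mol, signs left aside; eight of ten gaps stay within 0.8 kcal/mol; where the gap is called in the gas phase, in 23 pairs, the order holds in the conductor-like model of toluene in 22, turns in none and is too close to call in 1; this pair is one of those counted. When a further pair of the class is taken up, carry the gap over from the gas phase to the conductor-like model of toluene unchanged and allow 0.8 kcal/mol, which covers eight cases of ten; a barrier by itself moves by 0.5 kcal/mol in the median, more than a gap (0.3 kcal/mol) but less than twice as far; what is counted is what the change of medium does to a pair's gap, not the error of the continuum model. With 0.1 kcal/mol, the move of this pair's gap lies within the allowance of 0.8 kcal/mol; the order of the two holds, with the 4-methoxyphenyl member the lower in the gas phase as in the conductor-like model of toluene.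

How often such an estimate holds was counted on some computed cases of the class; for further cases it may hold less often.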